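Here is the drawing you asked about, and we can read it together: `C[C@H]1[C@H](C(C)(C)C)N[C@@H](C(C)(C)C)C[C:7]1=[O:2].[IrH+:4]<-1<-2<-3<-45(<-[NH2:1]CC[N:5]5S(=O)(C)=O)<-[c]5(C)[c]4([c-]3(C)[c]2(C)[c]15C)C>>C[C@H]1[C@H](C(C)(C)C)N[C@@H](C(C)(C)C)C[C@@H:7]1[OH:2].[Ir+:4]1<-2<-3<-4<-5([NH:1]CC[N:5]1S(=O)(=O)C)<-[c]1(C)[c-]2([c]3([c]5(C)[c]41C)C)C`.

A neural network potential named OrbMol v2 produced both geometries and energies.

Start at the methyl group on the six-membered ring of the ketone. That ring holds one nitrogen, which carries a hydrogen and has a tert-butyl group on the carbon at each side. The ring carbon bearing the methyl group is bonded to C7, and C7 is doubly bonded to O2, where this molecule ends. Now cross to the second molecule. H1 sits on N1, N1 is bonded to Ir4, and H4 is bonded to Ir4 as well, which brings us to the metal. The ligands of Ir4 at the start include pentamethylcyclopentadienyl and a mesylated ethylenediamine. The charges drawn on the metal and on its ring cancel, and the complex is neutral.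

Now give the event its name. What happens here is the reduction of a carbonyl group by an iridium hydride and the amine bound beside it. By the drawing, C7-H4 and O2-H1 form, and Ir4-H4 and N1-H1 break.

The drawing still leaves some things open. Do the partners part company along the way? The two drawn molecules make up a single complex at the start and at the end.

How far has each hydrogen travelled at the transition state? At the saddle point the hydride lies nearer to carbon than to the metal but still bridges both, and the proton is on the move. Take the hydride first. Ir4-H4 runs from 1.59 Å before the step to 1.88 Å in the transition state, and C7-H4 runs from 1.23 Å at the transition state to 1.09 Å after the step. Then follow the proton. Before the step N1-H1 is 1.02 Å, at the saddle point 1.15 Å, and after the step O2-H1 comes to 0.98 Å. No length is given for O2-H1 in the transition structure, where the method is less sure. The angle N1-H1-O2 measures 164° at the transition state.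

What happens meanwhile to the carbonyl and to the metal's two nitrogens? O2-C7 is 1.33 Å at the saddle point, against 1.22 Å before the step and 1.42 Å after the step. Ir4-N1 is 2.15 Å before the step, 2.10 Å in the transition state and 1.99 Å after the step, and Ir4-N5 is 2.13 Å before the step, 2.08 Å in the transition structure and 2.01 Å after the step.

OrbMol v2 aims to copy ωB97M-V/def2-TZVPD; a small network trained at that level on like steps corrected the electronic energies.

What does the passage cost? Numbers mean gas-phase electronic energy, counted from the starting form. The path crosses a saddle point 15.5 kcal/mol above the start. The barrier is counted from a single conformer and arrangement of the partners, and a lower one is not ruled out. The end lies 1.1 kcal/mol above the start. That leaves 14.4 kcal/mol for the reverse step. The electronic energies hold no zero-point energy.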